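I start with what goes in: two separate molecules, each with all its drawn bonds in place. The reaction as drawn is `[CH:1]#[N+:5][CH2-:4].O=[N+]([O-])c1ccc([C:8]#[CH:6])cc1>>O=[N+]([O-])c1ccc([C:8]2=[CH:6][CH:1]=[N:5][CH2:4]2)cc1`. As drawn, from left to right, this step is a 1,3-dipolar cycloaddition of a nitrile ylide to an alkyne.

Take the ylide. It is a chain of three heavy atoms, with C1 at one tip, N5 in the middle and C4 at the other tip. C1 carries one hydrogen and is joined to N5 by a triple bond. N5 bears the formal plus charge. C4 is a methylene carbon and bears the formal minus charge.

The other molecule is a benzene ring with two groups opposite each other, a nitro group and the alkyne. Of the two alkyne carbons, C8 sits on the benzene ring and C6 carries the hydrogen. A triple bond joins these two atoms.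

Now the right side of the arrow. The product holds a five-membered ring with one nitrogen in it, and the nitrophenyl group hangs on that ring. Walking round the new ring from C8, you meet C6, C1, N5 and C4, and C4 closes back onto C8. A double bond joins C8 and C6, and another joins C1 and N5. Two bonds form in this step, C1-C6 and C4-C8. The nitro group and the benzene ring look the same on both sides of the arrow.

For the numbers that follow, unless something else is named, barriers are counted from the complex of the two partners and given in electronic energy, in the gas phase, at B3LYP-D3(BJ)/def2-SVP. Also, charges are IAO charges and bond orders are Wiberg bond orders in the IAO basis.

Start with the pairs of atoms that end up bonded, C1 with C6 and C4 with C8: 2% of the way along the stretch of the path in which the bonds change, the electronic energy at B3LYP-D3(BJ)/def2-SVP in the gas phase lies 4.4 kcal/mol above the complex of the two partners; C1-C6 measures 2.59 Å (bond order 0.10), C4-C8 measures 2.87 Å (0.05).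

Where does the transition state lie? The transition state comes at 22% of the stretch of the path in which the bonds change.

What do C1-C6 and C4-C8 measure there? 22% of the way along the stretch of the path in which the bonds change, the electronic energy at B3LYP-D3(BJ)/def2-SVP in the gas phase lies 7.4 kcal/mol above the complex of the two partners; C1-C6 measures 2.28 Å (bond order 0.28), C4-C8 measures 2.69 Å (0.14).

How far have the two new bonds come at that spot? The two forming bonds have made 18% of their change in bond order at the transition state, on average: by that measure (under 40% early, over 60% late) it is early; where it lies on the way, in per cent of the stretch, is another measure.

How high is the pass? The calculation has a barrier that comes to 7.4 kcal/mol in electronic energy above the complex of the two partners at B3LYP-D3(BJ)/def2-SVP in the gas phase. A second method has a barrier that comes to 10.4 kcal/mol in electronic energy above the complex of the two partners at ωB97M-V/def2-TZVP//B3LYP-D3(BJ)/def2-SVP in the gas phase.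

The path has a single stage.

Look again at C1-C6 and C4-C8: 98% of the way along the stretch of the path in which the bonds change, the electronic energy at B3LYP-D3(BJ)/def2-SVP in the gas phase lies 73.4 kcal/mol below the complex of the two partners; C1-C6 measures 1.49 Å (bond order 1.08), C4-C8 measures 1.66 Å (0.93).

The point at 98% of that stretch is not the path's end: its energy stands 16.3 kcal/mol above the minimum at the product end of the path. The step has a reaction energy of -89.7 kcal/mol in electronic energy between the minima at the two ends of the path at B3LYP-D3(BJ)/def2-SVP in the gas phase.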